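Ethane and an alkene with an amino group give ethene and an amine here: how far is the barrier of such a step corrected, and what margin do I keep on a further one?

Begin with the groups at the reacting atoms in `[CH3:6][CH3:1].C/[CH:9]=[C:5](/C)N>>[CH2:6]=[CH2:1].C[CH2:9][CH:5](C)N`. In the alkene, C5 bears an amino group and a methyl group, and C9 bears a methyl group and one hydrogen; the double bond joins these two carbons. In ethane, C1 and C6 each bear three hydrogens, with H1 among those on C1 and H6 among those on C6. The steps of one class all share one pattern of changing bonds between the same elements; in this step two carbon-hydrogen bonds form, two carbon-hydrogen bonds break, a carbon-carbon single bond becomes a double bond and a carbon-carbon double bond becomes a single bond; the members are steps that start from two molecules, taken from a public data set and computed anew. The sorting looks at the changing bonds and at which of them share an atom, at nothing beyond in the molecules; the members hold up to 10 non-hydrogen atoms.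

On one side of the step, C1-H1 breaks and C5-H1 forms; on the other side, C6-H6 breaks and C9-H6 forms. C1-C6 rises to a double bond, and C5-C9 drops to a single bond. At the saddle point the reacting atoms C1, H1, C5, C9, H6 and C6 form a ring of six atoms. New in the products are the double bond of ethene, a hydrogen on C5 beside the amino and methyl groups, and a second hydrogen on C9, now a methylene carbon.

Both barriers count from the separated molecules, at B3LYP-D3(BJ)/def2-SVP in the gas phase, with geometries and harmonic frequencies of that level; in this class two molecules meet at the saddle point. To the electronic barrier is added the change in zero-point energy, the energy that a molecule's vibrations keep even at absolute zero. The electronic barrier of this step, 52.3 kcal/mol, becomes 49.3 kcal/mol with zero-point energy: the correction amounts to -3.0 kcal/mol. Among 74 steps of this class the correction runs from -4.0 kcal/mol to -2.7 kcal/mol in four cases of five, with -3.3 kcal/mol as its median; the step told here lies inside that range. Taking 3.3 kcal/mol off the electronic barrier of each of these steps gave the one with zero-point energy to within 0.7 kcal/mol in at least four cases in five: the margin to keep. What the median correction gives here, 49.0 kcal/mol, misses the computed 49.3 kcal/mol by 0.3 kcal/mol: inside the margin. On the same geometries the more reliable ωB97M-V/def2-TZVP gives this step an electronic barrier of 59.7 kcal/mol.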